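In the reactant `N/[C:6](=[CH:3]/O)[CH2:5][C:2](=O)O` the carboxyl carbon C2 is bonded to the methylene carbon C5. C5 is joined to C6, which bears the amino group and is drawn with a double bond to C3. C3 carries a hydroxyl group and one hydrogen. In the product `N[C:6]([CH:3](O)[C:2](=O)O)=[CH2:5]` the carboxyl group stands on C3, next to the hydroxyl group, and C5 is a terminal methylene carbon.

Which bonds have to change? C2-C3 forms and C5-C2 breaks. C5-C6 rises to a double bond, and C6-C3 drops to a single bond. The carboxyl carbon thus moves from one end of the three-carbon chain to the other, and the reacting atoms C2, C5, C6 and C3 make up a ring of four atoms at the transition state.

What would one expect from the structures alone? The forecaster reasoned that a single transition state would have to carry the carboxyl carbon across the chain, so that the path would run in one stage. It thought that the amino group would push electron density into the chain and that the carboxyl group would take up negative charge. The forecaster inferred that the departing bond should therefore lengthen before the new bond closes. The forecaster judged reactant and product to be alike in stability, and it reasoned that the migrating carbon should stand about equally distant from both ends at the top, which would make the transition state central. The forecaster expected shifts of this kind to cost much energy, and it thought the substituents would take something off that cost.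

Two conventions are needed before the path is followed. For the energies, what follows is electronic energy at B3LYP-D3(BJ)/def2-SVP in the gas phase wherever nothing else is named, with each barrier counted from the minimum at the reactant end of the path. For the bonds, the bond orders are of Wiberg's kind, in the IAO basis.

Where do the two ends of the chain stand relative to C2 at the start of the stretch? In the calculation, 1% into the stretch of the path in which the bonds change, the electronic energy at B3LYP-D3(BJ)/def2-SVP in the gas phase stands at 23.2 kcal/mol above the minimum at the reactant end of the path; C2-C3 is 2.39 Å long (bond order 0.09), C5-C2 is 1.52 Å long (0.95).

Where does the top of the path lie? On the place of the saddle point, the blind forecast that the transition state would be central holds: judged by how far the bond changes have come, the transition state is central. More exactly, the transition state comes at 54% of the stretch of the path in which the bonds change.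

How high is that top? The path itself has a barrier in electronic energy above the minimum at the reactant end of the path at B3LYP-D3(BJ)/def2-SVP in the gas phase that comes to 59.3 kcal/mol. A single-point energy on the same geometries yields a barrier in electronic energy above the minimum at the reactant end of the path at ωB97M-V/def2-TZVP//B3LYP-D3(BJ)/def2-SVP in the gas phase that comes to 56.9 kcal/mol. Concerning this height, the blind forecast of 38.0 kcal/mol for the barrier in electronic energy above the minimum at the reactant end of the path at B3LYP-D3(BJ)/def2-SVP in the gas phase came out 21.3 kcal/mol too low.

Which of the two bonds to C2 moves at which part of the path? C2-C3 is half changed at 41% of the stretch of the path in which the bonds change, and C5-C2 is half changed at 65% of that stretch. As to the sequence, the blind forecast that C5-C2 would change before C2-C3 along the path does not hold: along the path C2-C3 changes before C5-C2.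

Does anything interrupt the passage between the two ends? The forecast that the path would run in one stage holds: the path has a single stage.

What remains to look at is the old contact between C2 and the methylene carbon near the product end. There, 98% into the stretch of the path in which the bonds change, the electronic energy at B3LYP-D3(BJ)/def2-SVP in the gas phase stands at 28.4 kcal/mol above the minimum at the reactant end of the path; C2-C3 is 1.54 Å long (bond order 0.91), C5-C2 is 2.29 Å long (0.11).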